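On seeing `[CH2:1]=[N:5]C` and `C[C:7](C)=[CH:4]O` side by side, the forecaster thought of a ring closure between two double bonds, one that should be electronically unfavourable. The product `C[N:5]1[CH2:1][C:7](C)(C)[CH:4]1O` is a ring of four atoms with a hydroxyl group on C4 and two methyl groups on C7.

What has to change? C1-C7 forms and N5-C4 forms. C7-C4 drops to a single bond, and C1-N5 drops to a single bond. The labelled reaction is `C[N:5]=[CH2:1].C[C:7](C)=[CH:4]O>>C[N:5]1[CH2:1][C:7](C)(C)[CH:4]1O`.

Which ends should meet most readily? The forecaster reasoned that the oxygen lone pair of the enol would push electron density onto C7. It thought that C1 would be the electrophilic end of the imine. The forecaster judged the pairing of C7 with C1 to be matched in polarity. It pictured a positive centre at C4 next to oxygen and a negative nitrogen N5, and it expected these two to attract each other.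

What did that mean for the geometry? The forecaster expected C1-C7 to be close to a made bond at the transition state. It expected N5-C4 to be much longer, though it thought that electrostatic attraction and the small ring would keep that distance in check. The forecaster concluded that the position, averaged over the two bonds, should be central.

How high should the barrier be? The forecaster argued that an imine with no acid to activate it should react reluctantly. It thought that making C7 a quaternary centre would add to the cost. It reasoned that the small ring being closed would add again.

The saddle point and the energies are the RGD1 data set's: electronic energies at B3LYP-D3/TZVP in the gas phase, each side as the set optimised it, each molecule on its own. The set assigned the saddle point to this reaction with a trained classifier and reports no path followed from it at a DFT level. Bond orders (Wiberg, IAO basis) and IAO charges are ours, at B3LYP-D3(BJ)/def2-SVP on the set's geometries.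

How long are the two new bonds at the saddle point, where the reacting atoms form a ring of four atoms? The optimised structure has C1-C7 at 1.92 Å at the transition state. The forecast of 1.75 Å for C1-C7 came out 0.17 Å too short.

And the other contact? The same structure shows N5-C4 at 2.20 Å. On this distance, the forecast of 2.35 Å for N5-C4 came out 0.15 Å too long, which counts as a hit.

How much bonding do these distances carry? The bond orders put C1-C7 with a bond order of 0.49 and N5-C4 with a bond order of 0.24. The two former double bonds stand beside them, C7-C4 with a bond order of 1.14 and C1-N5 with a bond order of 1.24.

How far has each new bond come? Counted as shares, C1-C7 has made 50% of its change in bond order, and N5-C4 has made 25% of its change in bond order. The two forming bonds have made 37% of their change in bond order on average. As to where the saddle point sits, the blind forecast that the transition state would be central does not hold: the transition state is early.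

What do the two sides of the reaction weigh against each other? The calculation finds a -13.0 kcal/mol reaction energy. For the way back there is a 71.6 kcal/mol reverse barrier above the product.

How high is the climb in the forward direction? It comes out as a barrier of 58.6 kcal/mol above the separate reactants. The blind forecast of 41.0 kcal/mol for the barrier came out 17.6 kcal/mol too low.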